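One group is exchanged between the alkynes `C#CCCOC` and `C#CCOC(C)(C)C`. Each alkyne carries a methylene on its inner carbon, and on that methylene stands a methoxymethyl group in one case and a tert-butoxy group in the other. The azide partner, `CS(=O)(=O)N=[N+]=[N-]`, is common to both. With the atoms labelled, the methoxymethyl member is drawn as `CS(=O)(=O)[N:8]=[N+:3]=[N-:5].COCC[C:7]#[CH:4]>>COCC[c:7]1[n:5][n:3][n:8](S(C)(=O)=O)[cH:4]1` and the tert-butoxy member as `CS(=O)(=O)[N:8]=[N+:3]=[N-:5].CC(C)(C)OC[C:7]#[CH:4]>>CC(C)(C)OC[c:7]1[n:5][n:3][n:8](S(C)(=O)=O)[cH:4]1`. C7 is the alkyne carbon that bears the methylene, and C4 is the terminal one. N5-C7 is a new bond, and N8-C4 is the other new bond. The exchanged group sits on the methylene, one atom removed from C7, and it is attached to no reacting atom itself.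

What has to be known? Does a change at that distance from C7 reach the barrier at all? If it does, does it reach the new bonds at the transition state, and does it reach the end of the step? Each question needs its own number, and the barrier comes at the head of the list. Energies are given in electronic energy at ωB97M-V/def2-TZVP//B3LYP-D3(BJ)/def2-SVP in the gas phase and a barrier is counted from the separated molecules, unless something else is named. In the calculation, going from the methoxymethyl member to the tert-butoxy member lowers the barrier in electronic energy above the separated molecules at ωB97M-V/def2-TZVP//B3LYP-D3(BJ)/def2-SVP in the gas phase by 2.8 kcal/mol, from 21.1 kcal/mol to 18.3 kcal/mol.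

A barrier alone says nothing about the structure at the saddle point, and a sceptic wants to see each new bond in each member. A measure comes in here: the bond orders are of Wiberg's kind, in the IAO basis, at B3LYP-D3(BJ)/def2-SVP. The bond to ask about is N5-C7, the one that ends on the carbon bearing the exchanged chain, and then its partner N8-C4. Does one of them outrun the other in the methoxymethyl alkyne? The computed saddle point answers plainly: N8-C4 and N5-C7 are about equally far along at the transition state of the methoxymethyl member. And with the other alkyne? Here N8-C4 and N5-C7 are about equally far along at the transition state of the tert-butoxy member.

That leaves the shares of bond change themselves, bond by bond, and the evenness of the two. Set side by side, the two members are about the same in the mean share of their change in bond order that the two forming bonds have made, the share of its change in bond order that N8-C4 has made, the share of its change in bond order that N5-C7 has made and the synchronicity, all at the transition state. Where on the path does the saddle point stand? The transition state is early in both members.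

The end of the step is still open, with the ring closed and both new bonds in place. What does the calculation give there? The reaction energy in electronic energy between the separate, relaxed molecules of the two sides at ωB97M-V/def2-TZVP//B3LYP-D3(BJ)/def2-SVP in the gas phase for the methoxymethyl member, -66.3 kcal/mol, is higher than that for the tert-butoxy member, -68.4 kcal/mol. And the barrier at the level of the geometries? The barrier in electronic energy above the separated molecules at B3LYP-D3(BJ)/def2-SVP in the gas phase for the tert-butoxy member, 12.3 kcal/mol, is lower than that for the methoxymethyl member, 13.8 kcal/mol.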